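I start where the forecaster started, with the drawn reactant `Clc1ccc([C@H:1]([O:3][CH:7]=[CH2:9])[CH:2]=[CH2:4])cc1` and the product `Clc1ccc(/[CH:1]=[CH:2]\[CH2:4][CH2:9][CH:7]=[O:3])cc1`. The forecaster thought of a sigmatropic shift of an allyl vinyl ether the moment it saw them. I check that against the drawing before I go on. O3 is bonded to C1 and to C7. C1 carries the chlorophenyl ring and the vinyl group made of C2 and C4. C7 is doubly bonded to C9. In the product O3 has become an aldehyde oxygen on C7. The chain now runs from C1 through C2, C4 and C9 to C7. So C9-C4 forms and O3-C1 breaks. Good. That part is bookkeeping.

Now the ring. The reacting atoms are C1, C2, C4, C9, C7 and O3. At the transition state they form a ring of six atoms, and its shape is a boat.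

Next I follow the forecaster's road to a barrier. The forecaster reasoned that the aryl group on C1 would delocalize whatever charge or radical character builds there as oxygen leaves. It also expected the new double bond next to the ring to help through conjugation. Both effects should lower the barrier compared with an unsubstituted ether, the forecaster argued. The forecaster judged the chlorine to be remote and only weakly modulating. The boat was expected to cost something, so that part of the aryl benefit would be taken back. From that balance the forecaster guessed its barrier.

Then its road to the geometry. The forecaster thought the aryl group would push the saddle point toward a dissociative look. It expected the breaking bond to be considerably stretched and the forming bond to be still rather long. Bond breaking should be advanced and bond making should trail, it reasoned. Overall the forecaster guessed a central transition state.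

That is all of the forecast I need. Now the calculation, one item at a time.

Geometry comes before energy. I take the breaking bond. The path starts with an O3-C1 distance of 1.43 Å at the reactant end of the path. The optimised saddle point has an O3-C1 distance of 2.01 Å at the transition state. For this bond, the forecast of 2.05 Å for O3-C1 came out 0.04 Å too long, which counts as a hit.

I move to the forming bond. Here the saddle point has a C9-C4 distance of 2.51 Å. The path finishes with a C9-C4 distance of 1.54 Å at the product end of the path. The blind forecast of 2.30 Å for C9-C4 at the transition state came out 0.21 Å too short.

Is this a true saddle point? It carries a single imaginary frequency of 347i cm-1. I accept it and go on.

How far has each bond come? I need a convention for that: the charges are IAO charges and the bond orders are of Wiberg's kind, in the IAO basis, at B3LYP-D3(BJ)/def2-SVP. With it fixed, O3-C1 has made 61% of its change in bond order at the transition state. On the other side of the ring, C9-C4 has made 25% of its change in bond order. One figure covers the pair: on average the two forming and breaking bonds stand at 43% of their change in bond order. On where the saddle point lies along the path, the blind forecast that the transition state would be central holds: this is a central transition state.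

The energy is what remains. The convention has to be stated before any value: the level is ωB97M-V/def2-TZVP//B3LYP-D3(BJ)/def2-SVP in the gas phase and the energies are given in electronic energy, unless something else is named; a barrier is counted from the reactant at its lowest located minimum. I look at the thermodynamics of the step. The computed result is a reaction energy in electronic energy between the separate, relaxed molecules of the two sides at ωB97M-V/def2-TZVP//B3LYP-D3(BJ)/def2-SVP in the gas phase that comes to -18.0 kcal/mol. Then the climb itself. The calculation finds a barrier in electronic energy above the reactant at its lowest located minimum at ωB97M-V/def2-TZVP//B3LYP-D3(BJ)/def2-SVP in the gas phase that comes to 36.4 kcal/mol. Against that figure, the blind forecast of 30.0 kcal/mol for the barrier in electronic energy above the reactant at its lowest located minimum at ωB97M-V/def2-TZVP//B3LYP-D3(BJ)/def2-SVP in the gas phase came out 6.4 kcal/mol too low.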